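`C[C:1]#[N+:8][CH2-:9].C/[N:2]=[CH:4]/CC(F)(F)F>>C[C:1]1=[N:8][CH2:9][N:2](C)[C@@H:4]1CC(F)(F)F`

`[CH:1]#[N+:8][CH2-:9].C/[N:2]=[CH:4]/CC(F)(F)F>>C[N:2]1[CH2:9][N:8]=[CH:1][C@@H:4]1CC(F)(F)F`

The two reactions shown share their class: either one, taken from left to right as drawn, is a 1,3-dipolar cycloaddition of a nitrile ylide to an imine.

Apart from the configuration drawn at C4 in the products, which is arbitrary as each reaction gives both enantiomers, only one thing differs between these two drawings: the group on C1, which is methyl in the methyl member and hydrogen in the hydrogen member. Each left-hand side holds two separate molecules. One is the nitrile ylide, where C1 is triply bonded to N8 and N8 is bonded to the methylene carbon C9, with a formal plus charge on N8 and a formal minus charge on C9. The other is the imine, the same molecule in both members, with its C4-N2 double bond. Each right-hand side is one uncharged molecule, a five-membered ring. For both members, C1-C4 forms and C9-N2 forms, and the right-hand side has these two bonds where the left-hand side has neither. C4-N2 drops to a single bond. The triple bond between C1 and N8 is drawn as a double bond in the ring, and no bond is lost outright. The changed group sits directly on C1, an atom whose bonds change, on both sides: on the left at the carbon end of the triple bond, on the right on the ring carbon that carries the new C1-C4 bond and the double bond to N8.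

The structures of reactants and products were optimised once, in the gas phase, and both media use them; the four reaction energies are electronic energies, computed at B3LYP-D3(BJ)/def2-SVP; for both members the reaction energy is taken between the separate, relaxed molecules of the two sides, right-hand side less left-hand side; reaction energies are ranked with their signs, the more negative being the lower, and not ranked at 1.0 kcal/mol or less apart.

The methyl member has a reaction energy of -62.9 kcal/mol in the gas phase, the hydrogen member one of -61.6 kcal/mol; the two differ by 1.3 kcal/mol, with the methyl member the lower.

The methyl member's reaction energy in a conductor-like polarizable continuum model of acetonitrile amounts to -62.0 kcal/mol, the hydrogen member's to -60.0 kcal/mol; the two differ by 2.0 kcal/mol, with the methyl member the lower.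

On paper, the hydrogen member's reaction forwards and the methyl member's backwards add up to an exchange, whose energy is the hydrogen member's reaction energy less the methyl member's.

From the gas phase to the conductor-like model of acetonitrile, +0.9 kcal/mol is the shift of the methyl member's reaction energy and +1.6 kcal/mol that of the hydrogen member's; the difference reads +1.3 kcal/mol in the gas phase and +2.0 kcal/mol in the conductor-like model of acetonitrile and so changes by 0.7 kcal/mol.

For 41 pairs from 41 reactions of the class, signs aside, the median is 1.6 kcal/mol for a reaction energy's shift and 0.4 kcal/mol for a difference's change, and 0.8 kcal/mol bounds the change in eight pairs out of ten; a lower member can be named in the gas phase in 35 pairs: in the conductor-like model of acetonitrile the same member is lower in 35, the other in none, and the call is too close in none; that count includes this pair.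

Looking ahead to the next pair of this class, take the difference in the conductor-like model of acetonitrile to be its value in the gas phase: within 0.8 kcal/mol of that value eight times out of ten; in 35 of the 35 ranked pairs the lower member stays the same; one reaction energy alone shifts by 1.6 kcal/mol in the median, at least double the 0.4 kcal/mol of a difference; the counts compare one setting with the other and give no verdict on the continuum model.

For this pair the rule is off by 0.7 kcal/mol, a miss within the 0.8 kcal/mol that covers eight pairs in ten; in the gas phase as in the conductor-like model of acetonitrile, the lower reaction energy belongs to the methyl member.

How often such an estimate holds was counted on some computed cases of the class; for further cases it may hold less often.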